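`CC(=O)OC[C:4]1=[CH:3][C@H:5](C)[S:9](=O)(=O)[CH2:8]1>>CC(=O)OC[C:4](/[CH:3]=[CH:5]/C)=[CH2:8].O=[S:9]=O`

`CC(C)O[C:4]1=[CH:3][C@H:5](C)[S:9](=O)(=O)[CH2:8]1>>CC(C)O[C:4](/[CH:3]=[CH:5]/C)=[CH2:8].O=[S:9]=O`

One class holds both reactions shown: taken from left to right as drawn, either one is a cheletropic loss of sulfur dioxide from a 3-sulfolene to a diene.

In both the acetoxymethyl member and the isopropoxy member, the left-hand side is a single molecule: a five-membered ring of S9, C8, C4, C3 and C5, with two oxygen atoms on S9, a methyl group on C5 and a double bond between C3 and C4. The right-hand side of each holds two molecules, sulfur dioxide and an open-chain diene. The two bonds from sulfur to carbon, C5-S9 and C8-S9, are gone on the right, and the ring is gone with them. C5-C3 rises to a double bond, C4-C8 rises to a double bond, and C3-C4 drops to a single bond. The one group that is changed stands on C4, an atom whose bonds change, on both sides of each reaction. In the acetoxymethyl member it is joined to C4 through its methylene carbon, in the isopropoxy member through its oxygen atom. On the left, C4 is a ring atom bonded to C3 and C8, with C8 between it and S9. On the right, C4 is an inner carbon of the diene, and C8 is a methylene end.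

The four numbers rest on the structures optimised at B3LYP-D3(BJ)/def2-SVP; both reaction energies are defined alike: the difference between the separate, relaxed molecules of the two sides, with the left-hand side subtracted; what is compared throughout is the electronic reaction energy in the gas phase; lower means more negative or less positive, and a lower member is named only where the two differ by more than 1.0 kcal/mol.

The acetoxymethyl member has a reaction energy of 1.0 kcal/mol at B3LYP/def2-SVP, the isopropoxy member one of -0.3 kcal/mol; the difference comes to 1.3 kcal/mol, and the lower value belongs to the isopropoxy member.

At B3LYP-D3(BJ)/def2-SVP, 8.8 kcal/mol is computed as the reaction energy of the acetoxymethyl member, 7.7 kcal/mol as that of the isopropoxy member; the isopropoxy member's reaction energy is the lower of the two, by 1.1 kcal/mol.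

The difference, the isopropoxy member's reaction energy less the acetoxymethyl member's, is itself a reaction energy: that of a formal exchange, the isopropoxy member's reaction run forwards and the acetoxymethyl member's run backwards.

The shifts from B3LYP/def2-SVP to B3LYP-D3(BJ)/def2-SVP are +7.8 kcal/mol (the acetoxymethyl member) and +8.0 kcal/mol (the isopropoxy member); the difference was -1.3 kcal/mol and becomes -1.1 kcal/mol: a change of 0.2 kcal/mol.

In this class, where 438 pairs of 294 reactions are counted, this change of level shifts a reaction energy by 7.8 kcal/mol and the difference within a pair by 0.4 kcal/mol, median sizes; in eight pairs out of ten the difference changes by at most 1.1 kcal/mol; a lower member is named at B3LYP/def2-SVP in 334 pairs; at B3LYP-D3(BJ)/def2-SVP that member stays lower in 312, gives way in none, and the call is too close in 22; the pairs counted for the class include this pair.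

On a further pair from this class, no correction is applied: the difference at B3LYP/def2-SVP is taken over at B3LYP-D3(BJ)/def2-SVP, and eight times out of ten that misses by 1.1 kcal/mol or less; the ranking is kept in 312 of 334 ranked pairs; single reaction energies are shifted at least twice as much, 7.8 kcal/mol against 0.4 kcal/mol in the median; whether either level is right in itself, these counts do not say.

Carried over unchanged, this pair's difference would be off by 0.2 kcal/mol, within the 1.1 kcal/mol allowed; and the isopropoxy member keeps the lower reaction energy from B3LYP/def2-SVP to B3LYP-D3(BJ)/def2-SVP.

How often such an estimate holds was counted on some computed cases of the class; for further cases it may hold less often.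

B3LYP-D3(BJ)/def2-SVP puts the reaction energies too low: on the same geometries ωB97M-V/def2-TZVP gives +17.7 kcal/mol for the acetoxymethyl member and +17.0 kcal/mol for the isopropoxy member.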